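Notes to self on an ethylene loss through a ring of four atoms. What the forecaster could see: the drawn structures, the bonds that change, the method and the medium. What it could not see: any length, bond order, charge or energy from the calculation.

The structures. The reactant is `O=[CH:2][CH2:8][CH2:5]/[CH:6]=N\O`, a chain in which the aldehyde carbon C2 is bonded to the methylene C8, C8 to the methylene C5, and C5 to the oxime carbon C6. The products are `[CH2:8]=[CH2:5]` and `O=[CH:2]/[CH:6]=N\O`. Between the two sides C2-C6 forms, C8-C2 breaks, C5-C6 breaks, and C8-C5 rises to a double bond. The four reacting carbons make up the ring at the transition state.

The forecast, retold briefly. The forecaster reasoned that a four-membered arrangement with two bonds breaking and one forming at once is of a kind that orbital symmetry disfavours. It reasoned that no lone pair and no radical centre could assist. The forecaster thought the two methylene groups had nothing to stabilise partial radical or charged character. The forecaster judged that the aldehyde and oxime groups on the joining carbons could take up some electron density, and that this would help only slightly. It thought the hydroxyl group and the carbonyl oxygen were too remote to bridge. From all this a very costly step was expected. On the geometry, the forecaster argued that all the bonds made and broken are carbon-carbon bonds of like strength. It assumed that the overall energy change would be small, so the transition state should be central. The forming and the breaking bond were expected to have close lengths, and the breaking C5-C6 should be slightly the longer of the two.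

The saddle point and the energies are the RGD1 data set's: electronic energies at B3LYP-D3/TZVP in the gas phase, each side as the set optimised it, each molecule on its own. The set assigned the saddle point to this reaction with a trained classifier and reports no path followed from it at a DFT level. Bond orders (Wiberg, IAO basis) and IAO charges are ours, at B3LYP-D3(BJ)/def2-SVP on the set's geometries.

Now the geometry of the ring. The saddle point shows 1.71 Å for C2-C6 and 1.74 Å for C8-C2 and 2.07 Å for C5-C6 at the transition state. In bond orders the calculation gives C2-C6 with a bond order of 0.67, C8-C2 with a bond order of 0.65 and C5-C6 with a bond order of 0.35. The bond that ends up in ethylene appears as C8-C5 with a bond order of 1.22. On the two breaking bonds: at the transition state, C8-C2 is less advanced than C5-C6. On the ring as a whole: on average the three forming and breaking bonds stand at 55% of their change in bond order at the transition state.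

Then the energies. The calculation gives a barrier above the reactant that comes to 80.5 kcal/mol. For the step overall it gives a reaction energy of 28.2 kcal/mol. For the back reaction it gives a reverse barrier above the separate products that comes to 52.4 kcal/mol. At this level, the forward step to the separate products is more uphill than the small overall energy change that the forecaster assumed.

The verdicts, item by item. On the position of the saddle point: the blind forecast that the transition state would be central holds: the saddle point is central. On the new bond: the blind forecast of 2.05 Å for C2-C6 at the transition state was 0.34 Å too long. On the breaking bond at the oxime carbon: the forecast of 2.15 Å for C5-C6 was 0.08 Å too long, which counts as a hit. On the height of the step: the blind forecast of 72.0 kcal/mol for the barrier was 8.5 kcal/mol too low.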